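We have two bonds to make in `COC(=O)[C:8]#[N+:3][N-:6]C.CO[C:5](C)=[CH2:2]>>COC(=O)[C:8]1=[N:3][N:6](C)[CH2:2][C@:5]1(C)OC`: C8-C5 and N6-C2. No bond is drawn as breaking. C5-C2 drops to a single bond, and C8-N3, drawn triple on the left, is drawn double on the right. Let us read the two molecules atom by atom. C8 carries the ester group and is bonded to N3, which bears the formal positive charge; N6 carries a methyl group and the formal negative charge. On the other molecule, C5 carries a methyl group and a methoxy group, and C2 is the methylene end. In the product, C8, N3, N6, C2 and C5 make up a five-membered ring. At the saddle point the reacting atoms form a ring of five atoms.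

The step drawn here, read from left to right, is a 1,3-dipolar cycloaddition of a nitrile imine to an alkene.

The saddle point and the minima on both sides were optimised at B3LYP-D3(BJ)/def2-SVP, and every other level here is a single point on those structures. Two questions are open. How high is the barrier for these two molecules, and how far does that number differ from one level to the next?

The level here is B3LYP-D3(BJ)/def2-SVP in the gas phase and the kind of energy electronic energy, save where another is named; a barrier is measured from the separated molecules. The saddle point comes with an 8.7 kcal/mol barrier above the separated molecules, in electronic energy at B3LYP-D3(BJ)/def2-SVP in the gas phase. For the whole step we have a reaction energy between the separate, relaxed molecules of the two sides, in electronic energy at B3LYP-D3(BJ)/def2-SVP in the gas phase that comes to -61.1 kcal/mol.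

Now we hold the structures, keep the basis set and change the functional. The saddle point now comes with an 8.8 kcal/mol barrier above the separated molecules, in electronic energy at PBE0-D3(BJ)/def2-SVP//B3LYP-D3(BJ)/def2-SVP in the gas phase. The whole step has a reaction energy between the separate, relaxed molecules of the two sides, in electronic energy at PBE0-D3(BJ)/def2-SVP//B3LYP-D3(BJ)/def2-SVP in the gas phase that comes to -69.7 kcal/mol. With B3LYP-D3(BJ)/def2-SVP as the reference, PBE0-D3(BJ)/def2-SVP//B3LYP-D3(BJ)/def2-SVP moves the barrier, counted from the separated molecules, by no more than 0.1 kcal/mol, which counts as about the same, in electronic energy in the gas phase.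

Next we keep the functional and change the basis set. On the same structures the calculation has a 12.1 kcal/mol barrier above the separated molecules, in electronic energy at PBE0-D3(BJ)/def2-TZVP//B3LYP-D3(BJ)/def2-SVP in the gas phase. For the step as a whole we write down a reaction energy between the separate, relaxed molecules of the two sides, in electronic energy at PBE0-D3(BJ)/def2-TZVP//B3LYP-D3(BJ)/def2-SVP in the gas phase that comes to -62.6 kcal/mol. With B3LYP-D3(BJ)/def2-SVP as the reference, PBE0-D3(BJ)/def2-TZVP//B3LYP-D3(BJ)/def2-SVP gives a barrier, counted from the separated molecules, that is 3.4 kcal/mol higher, in electronic energy in the gas phase.

The last entry on our board is another functional on that same basis set. Here the saddle point carries a 16.2 kcal/mol barrier above the separated molecules, in electronic energy at ωB97X-D/def2-TZVP//B3LYP-D3(BJ)/def2-SVP in the gas phase. The two sides are separated by a reaction energy between the separate, relaxed molecules of the two sides, in electronic energy at ωB97X-D/def2-TZVP//B3LYP-D3(BJ)/def2-SVP in the gas phase that comes to -60.9 kcal/mol. With B3LYP-D3(BJ)/def2-SVP as the reference, ωB97X-D/def2-TZVP//B3LYP-D3(BJ)/def2-SVP gives a barrier, counted from the separated molecules, that is 7.5 kcal/mol higher, in electronic energy in the gas phase.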